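Start with the groups on the reacting atoms. In the ketene `CO[C:4](C)=[C:3]=O`, C4 carries a methoxy group and a methyl group, and its double bond runs to C3, which has a second double bond to its own oxygen and no other substituent. In the aldehyde `CCOC[CH:9]=[O:8]`, the carbonyl carbon C9 bears one hydrogen and a methylene group, and that methylene carries an ethoxy group; O8 is the carbonyl oxygen. C4-C9 forms between the methoxy-bearing end carbon of the ketene and the aldehyde carbon, and C3-O8 forms between the central ketene carbon and the aldehyde oxygen. In the same step, C4-C3 drops to a single bond and C9-O8 drops to a single bond. The product `CCOC[C@H:9]1[C@:4](C)(OC)[C:3](=O)[O:8]1` has a new four-membered ring made of C3, C4, C9 and O8. C3 is now a ring carbonyl carbon bonded to O8, O8 is a ring oxygen between C3 and C9, and C4 and C9 are stereocentres as drawn. 43 reactions that we have computed ourselves make up a card (the numbers of one class's reactions, counted together) of this reaction's class: each is, as drawn, a [2+2] cycloaddition of a ketene with a carbonyl compound to a beta-lactone; without exception they pair dichloroketene, or a ketene with a methyl group and a further group on its end carbon, with an aliphatic aldehyde. The level is ωB97M-V/def2-TZVP//B3LYP-D3(BJ)/def2-SVP in the gas phase, the energies are electronic, and a barrier counts from the separated molecules. Half of the card's barriers lie under 20.5 kcal/mol, half over it; the middle eight tenths reach from 14.8 kcal/mol to 26.1 kcal/mol. As an estimate for a member left out, the median of the others has a mean absolute error of 3.4 kcal/mol; for 37% of the members it lies within two kcal/mol. For this reaction the estimate, the median of the other members, is 20.5 kcal/mol. This reaction's barrier from the calculation itself is 16.0 kcal/mol. This reaction's barrier falls inside the span of eight of ten of the card's barriers. The estimate missed by 4.5 kcal/mol, too high; that is larger than the card's mean error of 3.4 kcal/mol. At the saddle point, in eight of ten of the card's reactions C4-C9 measures between 2.11 Å and 2.60 Å; the card's estimate is 2.39 Å, the calculated length 2.51 Å; in eight of ten of the card's reactions C3-O8 measures between 1.58 Å and 2.08 Å; the card's estimate is 1.86 Å, the calculated length 1.86 Å.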